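`C/[N:5]=[CH:1]/[O:2][c:3]1ccc(-c2cccc(Cl)c2)cn1`

Four atoms carry this case. N5 bears a methyl group and is doubly bonded to C1. C1 bears one hydrogen and a single bond to O2. O2 is joined to C3, a carbon of a pyridine ring that stands directly next to the ring nitrogen. At another position of that pyridine ring stands a phenyl ring bearing chlorine. The step as drawn is `C/[N:5]=[CH:1]/[O:2][c:3]1ccc(-c2cccc(Cl)c2)cn1>>C[N:5]([CH:1]=[O:2])[c:3]1ccc(-c2cccc(Cl)c2)cn1`. As drawn, from left to right, this step is a Chapman rearrangement. The bond C3-N5 forms and C3-O2 breaks, while in the drawing O2-C1 rises to a double bond and C1-N5 drops to a single bond. Both structures hold the same atoms, and C3 exchanges its partner O2 for N5.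

An estimate from the structures alone would start at C3. The forecaster reasoned that C3 would be the ring position most receptive to attack by N5. It reasoned that negative charge arising at C3 could pass onto the neighbouring ring nitrogen. The forecaster expected C3-N5 to change before C3-O2 because the attack resembled a substitution on an electron-poor ring. It judged that N5, as an imine nitrogen, would be a weak nucleophile with a poor, glancing approach to C3; it expected a barrier out of reach at room temperature. The transition state should lie roughly midway between the two ends of the path. The forecaster expected a single smooth stage with no intermediate.

The level is B3LYP-D3(BJ)/def2-SVP in the gas phase, the energies are given in electronic energy and a barrier is counted from the minimum at the reactant end of the path, unless something else is named. The bond orders are of Wiberg's kind, in the IAO basis. The two bonds to watch on the climb are C3-N5 and C3-O2: 26% into the stretch of the path in which the bonds change, the electronic energy at B3LYP-D3(BJ)/def2-SVP in the gas phase stands at 35.7 kcal/mol above the minimum at the reactant end of the path; C3-N5 is 1.93 Å long (bond order 0.33), C3-O2 is 1.60 Å long (0.70).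

Where does the transition state lie? The transition state is reached at 35% of the stretch of the path in which the bonds change. The blind forecast that the transition state would be central holds: judged by how far the bond changes have come at the transition state, 45% on average (under 40% early, over 60% late), the transition state is central; the per cent of the stretch says where it lies on the way, which is another measure.

For the height of this saddle point the calculation gives a 39.7 kcal/mol barrier at ωB97M-V/def2-TZVP//B3LYP-D3(BJ)/def2-SVP in the gas phase, in electronic energy, above the minimum at the reactant end of the path. Beside it stands a 38.4 kcal/mol barrier at B3LYP-D3(BJ)/def2-SVP in the gas phase, in electronic energy, above the minimum at the reactant end of the path. The blind forecast of 33.0 kcal/mol for the barrier in electronic energy above the minimum at the reactant end of the path at B3LYP-D3(BJ)/def2-SVP in the gas phase was 5.4 kcal/mol too low.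

Do C3-N5 and C3-O2 change in sequence or as a pair? The blind forecast that C3-N5 would change before C3-O2 along the path does not hold: along the path C3-N5 and C3-O2 change together. On the stretch itself, C3-N5 is half changed at 37% of the stretch of the path in which the bonds change, and C3-O2 is half changed at 38% of that stretch. On the shape of the profile, the blind forecast that the path would run in one stage holds: the path runs in one stage.

Then, for C3-N5 and C3-O2 again, 99% into the stretch of the path in which the bonds change, the electronic energy at B3LYP-D3(BJ)/def2-SVP in the gas phase stands at 12.2 kcal/mol below the minimum at the reactant end of the path; C3-N5 is 1.43 Å long (bond order 0.96), C3-O2 is 2.56 Å long (0.01). The point at 99% of that stretch is not the path's end: its energy stands 12.8 kcal/mol above the minimum at the product end of the path. The step carries a -25.0 kcal/mol reaction energy at B3LYP-D3(BJ)/def2-SVP in the gas phase, in electronic energy, between the minima at the two ends of the path.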